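`[H]/[N:5]=[CH:4]\O.C[C:1]1([CH3:9])C=[N:8]1`

Six atoms make up the ring in which the bonds change at the saddle point: C4, N5, H9, C9, C1 and N8. They come from two molecules, `[H]/[N:5]=[CH:4]\O` and `C[C:1]1([CH3:9])C=[N:8]1`. In the second of these, C1 and N8 belong to a three-membered ring as drawn, and C1 carries the methyl group whose carbon is C9 and one of whose hydrogens is H9. The product is the open chain `C[C:1](/C=[N:8]\[CH:4](O)[NH2:5])=[CH2:9]`.

Reading the structures forward, C4-N8 forms and joins the two molecules, while C1-N8 breaks and the small ring opens. H9 changes hands: C9-H9 breaks and N5-H9 forms. C4-N5 drops to a single bond, and C1-C9 rises to a double bond. All six changes belong to one step, whose saddle point and flanking minima were optimised at B3LYP-D3(BJ)/def2-SVP.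

How high is the barrier of this step, and how does the number depend on the level at which the energy is evaluated? On conventions, what follows is electronic energy at B3LYP-D3(BJ)/def2-SVP in the gas phase wherever nothing else is named, with each barrier counted from the separated molecules. The optimisation level itself yields a barrier of 27.3 kcal/mol in electronic energy above the separated molecules at B3LYP-D3(BJ)/def2-SVP in the gas phase.

The other two levels enter as single points on these structures. What does each give? For the next level in turn the result is a barrier of 42.5 kcal/mol in electronic energy above the separated molecules at M06-2X/def2-TZVP//B3LYP-D3(BJ)/def2-SVP in the gas phase. Set against B3LYP-D3(BJ)/def2-SVP, M06-2X/def2-TZVP//B3LYP-D3(BJ)/def2-SVP raises the barrier, counted from the separated molecules, by 15.2 kcal/mol, both in electronic energy in the gas phase. The remaining level returns a barrier of 40.8 kcal/mol in electronic energy above the separated molecules at ωB97M-V/def2-TZVP//B3LYP-D3(BJ)/def2-SVP in the gas phase. Set against B3LYP-D3(BJ)/def2-SVP, ωB97M-V/def2-TZVP//B3LYP-D3(BJ)/def2-SVP raises the barrier, counted from the separated molecules, by 13.5 kcal/mol, both in electronic energy in the gas phase.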